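3-chlorophenyl member: `C[C:3]#[C:9]C.Clc1cccc([S:4][OH:7])c1>>C/[CH:3]=[C:9](\C)[S@@:4](c1cccc(Cl)c1)=[O:7]`

Pentafluorophenyl member: `C[C:3]#[C:9]C.Fc1c(F)c(F)c([S:4][OH:7])c(F)c1F>>C/[CH:3]=[C:9](\C)[S@:4](c1c(F)c(F)c(F)c(F)c1F)=[O:7]`

Each of the two reactions drawn here, read from left to right, is a syn addition of a sulfenic acid to an alkyne over five centres, giving the vinyl sulfoxide.

The single change between the two structures is the aryl ring on S4. The 3-chlorophenyl member has a benzene ring with one chlorine atom, meta to the ring carbon bonded to S4; the pentafluorophenyl member has a benzene ring with a fluorine atom on each of the five other ring carbons. Note for later: this ring sits directly on S4, an atom that gains a bond in the reaction. None of the ring's own bonds forms or breaks.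

The alkyne partner is the same in both members: C3 and C9 are joined by the triple bond, with one methyl group on each. The molecule is symmetric, and the labels alone tell its two alkyne carbons apart. The other partner is a sulfenic acid in each case, with S4 bonded to the aryl ring and to the hydroxyl group, O7-H7.

Bond changes, the same for both members: C3-H7 forms, C9-S4 forms, O7-H7 breaks. C3-C9 is drawn triple in the alkyne and double in the product, and the sulfur-oxygen link is drawn single in the acid and double in the product.

Each product is a vinyl sulfoxide. C3 carries a methyl group and the former H7, C9 carries a methyl group and S4, and S4 bears O7 and the member's aryl ring.

Both members' barriers are counted from the separated molecules; at 1.0 kcal/mol or less a gap counts as too close to call; electronic energy and the level B3LYP-D3(BJ)/def2-SVP hold for every barrier here; no structure is optimised anew in the solvent model: the geometries are the gas-phase ones.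

The 3-chlorophenyl member comes to a barrier of 10.0 kcal/mol in the gas phase, the pentafluorophenyl member to one of 12.9 kcal/mol; the gap is 2.9 kcal/mol, and the lower barrier is the 3-chlorophenyl member's.

In a conductor-like polarizable continuum model of acetonitrile the calculation gives 12.9 kcal/mol for the 3-chlorophenyl member and 14.9 kcal/mol for the pentafluorophenyl member: the 3-chlorophenyl member has the lower one, by 2.0 kcal/mol.

Set against the gas phase, the conductor-like model of acetonitrile moves the 3-chlorophenyl member's barrier by +2.9 kcal/mol and the pentafluorophenyl member's by +2.0 kcal/mol; the gap between the two, counted as the pentafluorophenyl member's barrier less the 3-chlorophenyl member's, changes from +2.9 kcal/mol to +2.0 kcal/mol, by 0.9 kcal/mol.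

With 212 pairs of 169 reactions of this class counted, a barrier's move has a median size of 2.8 kcal/mol, a gap's move one of 0.3 kcal/mol, and eight of ten gaps move by no more than 0.8 kcal/mol; of the 99 pairs whose gap is called in the gas phase, the order is kept in the conductor-like model of acetonitrile by 84, turned round by none and too close to call for 15; this pair is among those counted.

With a further pair of the class in view, carry the gap over from the gas phase to the conductor-like model of acetonitrile unchanged and allow 0.8 kcal/mol, which covers eight cases of ten; the barriers themselves move at least twice as far: 2.8 kcal/mol in the median against 0.3 kcal/mol; these numbers leave aside how near the continuum model comes to the truth.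

The gap of this pair moves by 0.9 kcal/mol, which lies beyond the 0.8 kcal/mol of eight in ten; the 3-chlorophenyl member has the lower barrier in the gas phase and in the conductor-like model of acetonitrile alike: the order holds.

How often such an estimate holds was counted on some computed cases of the class; for further cases it may hold less often.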